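I start with what is drawn. The reactant is `CC=[C:1]=[N:8]/[N:5]=C(/C)O`. C1 is the middle carbon of a cumulated unit: one double bond goes to a carbon that carries a methyl group and a hydrogen, the other goes to N8. N8 is singly bonded to N5. N5 is doubly bonded to a carbon that bears a methyl group and a hydroxyl group. So the chain runs C1, N8, N5, and the two ends of that short chain are unbonded at the start.

Now the product, `[H]/[O+]=C(/C)[N:5]1[C:1]([CH-]C)=[N:8]1`. N5 has three single bonds: to C1, to N8 and to the carbon with the methyl group. C1 and N8 are still drawn with a double bond between them. The oxygen is drawn with a positive formal charge and a double bond to its carbon. The carbon next to C1, the one with the methyl group, is drawn with a negative formal charge. The drawn charges are apart, on opposite sides of the new ring.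

What must happen? N5-C1 forms. That is the one new bond. C1 is joined to N8 and N8 to N5, so the closure makes a ring. At the saddle point the reacting atoms C1, N8 and N5 form a ring of three atoms. I write the whole step down once: `CC=[C:1]=[N:8]/[N:5]=C(/C)O>>[H]/[O+]=C(/C)[N:5]1[C:1]([CH-]C)=[N:8]1`.

The questions are plain. How high is the climb to that saddle point? How much does the number move when the level changes, with the structures kept as they were optimised?

I fix the convention before any energy: barriers are counted from the minimum at the reactant end of the path; unless something else is named they are given in electronic energy, in the gas phase, at B3LYP-D3(BJ)/def2-SVP.

I take the geometry's own level as my reference. For the climb the calculation gives a 47.4 kcal/mol barrier in electronic energy above the minimum at the reactant end of the path at B3LYP-D3(BJ)/def2-SVP in the gas phase. For the step from end to end it gives a reaction energy in electronic energy between the minima at the two ends of the path at B3LYP-D3(BJ)/def2-SVP in the gas phase that comes to 41.8 kcal/mol.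

Next I keep the name of the level but take away its dispersion term. The calculation then gives a 47.9 kcal/mol barrier in electronic energy above the minimum at the reactant end of the path at B3LYP/def2-SVP//B3LYP-D3(BJ)/def2-SVP in the gas phase. As for that term, at B3LYP-D3(BJ)/def2-SVP, in electronic energy, the D3(BJ) dispersion term moves the barrier, counted from the minimum at the reactant end of the path, by 0.6 kcal/mol, which counts as about the same.

I move on to the next name in the row. Here the calculation gives a 46.6 kcal/mol barrier in electronic energy above the minimum at the reactant end of the path at M06-2X/def2-TZVP//B3LYP-D3(BJ)/def2-SVP in the gas phase. Against my reference, going from B3LYP-D3(BJ)/def2-SVP to M06-2X/def2-TZVP//B3LYP-D3(BJ)/def2-SVP, in electronic energy in the gas phase, moves the barrier, counted from the minimum at the reactant end of the path, by 0.8 kcal/mol, which counts as about the same. For the step from end to end this calculation gives a reaction energy in electronic energy between the minima at the two ends of the path at M06-2X/def2-TZVP//B3LYP-D3(BJ)/def2-SVP in the gas phase that comes to 39.4 kcal/mol.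

One name is left. For the climb the calculation gives a 46.0 kcal/mol barrier in electronic energy above the minimum at the reactant end of the path at ωB97M-V/def2-TZVP//B3LYP-D3(BJ)/def2-SVP in the gas phase. For the step from end to end it gives a reaction energy in electronic energy between the minima at the two ends of the path at ωB97M-V/def2-TZVP//B3LYP-D3(BJ)/def2-SVP in the gas phase that comes to 42.0 kcal/mol. Against my reference, going from B3LYP-D3(BJ)/def2-SVP to ωB97M-V/def2-TZVP//B3LYP-D3(BJ)/def2-SVP, in electronic energy in the gas phase, lowers the barrier, counted from the minimum at the reactant end of the path, by 1.4 kcal/mol.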